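`CCC[C@H:1]1[CH2:5][C:3](=O)[O:2]1>>CCC[CH:1]=[CH2:5].O=[C:3]=[O:2]`

`N#CC[C@H:1]1[CH2:5][C:3](=O)[O:2]1>>N#CC[CH:1]=[CH2:5].O=[C:3]=[O:2]`

Each of the two reactions drawn here, read from left to right, is a loss of carbon dioxide from a beta-lactone ([2+2] cycloreversion to an alkene).

One change only: the propyl member has a propyl group on C1, the cyanomethyl member a cyanomethyl group on the same atom. The rest of the drawing is identical. Each reactant is a lactone with a four-membered ring. Going round it: C1 is bonded to C5, C5 to C3, C3 to O2, O2 back to C1. C3 also carries the carbonyl oxygen, C5 is a methylene, and C1 has one hydrogen beside its group. Two bonds break in both reactions, C5-C3 and C1-O2. C5-C1 rises to a double bond; O2-C3 rises to a double bond. Note for later: the varied group stands directly on C1, an atom of the breaking C1-O2 bond. In the cyanomethyl member a methylene links the cyano group to C1. Products: carbon dioxide, made of C3, O2 and the carbonyl oxygen, plus an alkene with C5-C1 as its double bond and the varied group still on C1.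

A barrier means, for both members, the height above the reactant at its lowest located minimum; the level and the medium stay the same throughout: B3LYP-D3(BJ)/def2-SVP, in the gas phase; at 1.0 kcal/mol or less a gap counts as too close to call; each structure is optimised at B3LYP-D3(BJ)/def2-SVP, and the harmonic frequencies are computed on it at the same level; the zero-point-corrected energy is the electronic energy plus the zero-point energy of the harmonic vibrations.

In electronic energy the barrier is 36.0 kcal/mol for the propyl member and 40.7 kcal/mol for the cyanomethyl member; the gap is 4.7 kcal/mol, and the lower barrier is the propyl member's.

The propyl member's barrier stands at 33.2 kcal/mol and the cyanomethyl member's at 38.0 kcal/mol in the zero-point-corrected energy; between the two lies a gap of 4.8 kcal/mol, the propyl member being the lower.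

Going from electronic energy to the zero-point-corrected energy, the barrier of the propyl member moves by -2.8 kcal/mol, that of the cyanomethyl member by -2.7 kcal/mol: the gap (the cyanomethyl member's barrier less the propyl member's) goes from +4.7 kcal/mol to +4.8 kcal/mol and so moves by 0.1 kcal/mol.

Taking the counted pairs of the class together, 196 pairs of 106 reactions, by size, the median move is 2.5 kcal/mol for a barrier and 0.2 kcal/mol for a gap, and eight gaps of ten move by 0.3 kcal/mol or less; counted over the 151 pairs whose gap is called in electronic energy: the same order in the zero-point-corrected energy in 145, the other order in none, too close to call in 6; this pair is one of those counted.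

If a further pair of this class is in question, the estimate of the gap in the zero-point-corrected energy is the gap in electronic energy, to within 0.3 kcal/mol in eight cases of ten; the barriers themselves move at least twice as far: 2.5 kcal/mol in the median against 0.2 kcal/mol; the 0.3 kcal/mol comes from the spread of the gaps' moves and holds nothing of the error of the harmonic treatment.

Here the gap moves by 0.1 kcal/mol and so lies within the 0.3 kcal/mol that eight of ten keep; and the order stands: the lower barrier is the propyl member's in electronic energy and in the zero-point-corrected energy.

How often such an estimate holds was counted on some computed cases of the class; for further cases it may hold less often.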